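Let us stand at the reactant end of the path, with the whole change on the board: `CS[C:4]([O:5][CH2:1][C:8](c1ncco1)=[CH2:9])=[S:2]>>CS[C:4](=[O:5])[S:2][CH2:9][C:8](c1ncco1)=[CH2:1]`. As drawn, from left to right, this step is a concerted [3,3] rearrangement of an O-allylic thiono compound to the S-allylic thiolo compound.

Take the left side atom by atom. C4 is the thiono carbon: it carries the methylsulfanyl group, a double bond to S2 and a single bond to O5. O5 is joined to the methylene carbon C1, C1 is joined to C8, and C8 holds a double bond to the methylene end C9. C8 also bears an oxazole ring, drawn alike on both sides.

Now the right side of the arrow. S2 is bonded to C9, O5 is bonded to C4 alone, and C1 and C8 share the double bond. So S2-C9 forms and O5-C1 breaks. C4-O5 rises to a double bond, S2-C4 drops to a single bond, C1-C8 rises to a double bond and C8-C9 drops to a single bond. Walking round S2, C4, O5, C1, C8 and C9, we count the six atoms of the ring that the reacting atoms form, and at the transition state that ring is a boat.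

We need our conventions on the board as well. Unless something else is named, an energy here is an electronic energy at B3LYP-D3(BJ)/def2-SVP in the gas phase, and a barrier is counted from the minimum at the reactant end of the path. Bond orders are Wiberg bond orders in the IAO basis and charges are IAO charges.

Our eyes go to S2 and C9, the pair that has to join, and to O5 and C1, the pair that has to part. At 2% of the stretch of the path in which the bonds change the electronic energy at B3LYP-D3(BJ)/def2-SVP in the gas phase is 13.6 kcal/mol above the minimum at the reactant end of the path, with S2-C9 at 2.82 Å (bond order 0.06), O5-C1 at 1.49 Å (0.85).

Where on the path does the transition state lie? The transition state lies at 38% of the stretch of the path in which the bonds change. How high is it? The calculation gives a 23.2 kcal/mol barrier in electronic energy above the minimum at the reactant end of the path at B3LYP-D3(BJ)/def2-SVP in the gas phase. Beside it stands a 28.1 kcal/mol barrier in electronic energy above the minimum at the reactant end of the path at ωB97M-V/def2-TZVP//B3LYP-D3(BJ)/def2-SVP in the gas phase. How far have the bond changes come at that saddle point? Judged by how far the bond changes have come at the transition state, 42% on average (under 40% early, over 60% late), the transition state is central; the per cent of the stretch says where it lies on the way, which is another measure. Along the path the bonds change in one stage.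

Now we return to the same two pairs, S2 with C9 and O5 with C1. At 74% of the stretch of the path in which the bonds change the electronic energy at B3LYP-D3(BJ)/def2-SVP in the gas phase is 12.1 kcal/mol above the minimum at the reactant end of the path, with S2-C9 at 2.20 Å (bond order 0.75), O5-C1 at 2.26 Å (0.10). At 74% of that stretch the path is not yet at its end: the energy there lies 25.1 kcal/mol above the minimum at the product end of the path. The step as a whole has a reaction energy in electronic energy between the minima at the two ends of the path at B3LYP-D3(BJ)/def2-SVP in the gas phase that comes to -13.0 kcal/mol.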